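What could the forecaster see? It could see two structures, the bonds that change, the level and the medium. It could see no number of the calculation: no energy, no length, no bond order. So I start where it started, with the drawings.

Partner A is `[CH2:9]=[CH:6][NH2:1]`, which bears N1, H1, C6 and C9, and partner B is `[H]/[N:7]=[CH:3]/C=C`, which bears C3 and N7.

I read the atoms off one at a time. In partner A, N1 carries H1 and is joined to C6, and C6 is doubly bonded to C9. In partner B, C3 is doubly bonded to N7 and carries the vinyl group. Two bonds form: C9-C3 and H1-N7. One bond breaks: N1-H1. C6-C9 drops to a single bond. N1-C6 rises to a double bond. C3-N7 drops to a single bond. The reacting atoms are H1, N1, C6, C9, C3 and N7, and they make a ring of six atoms at the transition state. In the product, N1 is doubly bonded to C6, C9 links C6 to C3, and the former H1 sits on N7. That is the map, and I commit to it.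

Now the forecaster's reasoning. The forecaster reasoned that the nitrogen on C6 would push electron density onto C9. It expected C9 to attack the polarized imine carbon C3 as a nucleophile. The vinyl group on C3 should lower the accepting orbital. The forecaster thought that a hydrogen passing from nitrogen to nitrogen should move more easily than one passing between carbons. It expected a step easier than an all-carbon ene reaction.

The forecaster pictured C9-C3 as substantially developed at the transition state. The hydrogen should have only begun to move. N1-H1 should be stretched only modestly, and H1-N7 should still be long. The forecaster reasoned that turning an enamine into an imine should release energy. That release would pull the transition state toward the reactant side. The forecaster argued that the carbon-carbon bond formation would keep it near the middle of the path. It judged the transition state central.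

Now I turn to the calculation, and energies enter here. What follows is electronic energy at M06-2X/def2-TZVP on geometries from B3LYP-D3(BJ)/def2-SVP in the gas phase wherever nothing else is named, with each barrier counted from the complex of the two partners.

I begin at the saddle point itself, which carries a single imaginary frequency of 1190i cm-1. Along the path the bonds change in one stage.

What does it cost to reach that point, partner by partner? The 44.7 kcal/mol of electronic energy to distort partner A, the 8.3 kcal/mol of electronic energy to distort partner B and the electronic interaction energy of -37.3 kcal/mol between them add up to the barrier of 15.7 kcal/mol in electronic energy above the separated molecules at B3LYP-D3(BJ)/def2-SVP in the gas phase.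

Now the height that matters for the forecast. The climb comes out as a barrier of 27.0 kcal/mol in electronic energy above the complex of the two partners at M06-2X/def2-TZVP//B3LYP-D3(BJ)/def2-SVP in the gas phase.

The blind forecast of 19.0 kcal/mol for the barrier in electronic energy above the complex of the two partners at M06-2X/def2-TZVP//B3LYP-D3(BJ)/def2-SVP in the gas phase came out 8.0 kcal/mol too low.

The far end of the step comes next, with a reaction energy in electronic energy between the minima at the two ends of the path at M06-2X/def2-TZVP//B3LYP-D3(BJ)/def2-SVP in the gas phase that comes to -15.4 kcal/mol.

I look at the frontier orbitals before going to the geometry. The gap from the HOMO of partner B to the LUMO of partner A at B3LYP-D3(BJ)/def2-SVP, 8.3 eV, is larger than the gap from the HOMO of partner A to the LUMO of partner B at B3LYP-D3(BJ)/def2-SVP, 4.1 eV.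

Now the hydrogen in transit. The path starts from an N1-H1 distance of 1.03 Å at the reactant end of the path. The saddle point has an N1-H1 distance of 1.36 Å at the transition state.

The forecast of 1.12 Å for N1-H1 came out 0.24 Å too short.

I cross to the other side of the hydrogen. The path ends with an H1-N7 distance of 1.02 Å at the product end of the path. The saddle point has an H1-N7 distance of 1.21 Å at the transition state.

The forecast of 1.45 Å for H1-N7 came out 0.24 Å too long.

H1-N7 at the transition state, 1.21 Å, is shorter than N1-H1, 1.36 Å. The carbon-carbon contact remains, and the saddle point has a C9-C3 distance of 2.37 Å at the transition state. The path ends with a C9-C3 distance of 1.54 Å at the product end of the path.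

What moves in the mode that crosses the saddle? N1-H1 makes up 57% of the stretching of the three forming and breaking bonds in the imaginary mode; H1-N7 makes up 42% of the stretching of the three forming and breaking bonds in the imaginary mode; C9-C3 makes up 1% of the stretching of the three forming and breaking bonds in the imaginary mode.

Lengths are one measure, and I want a second. By bond order is meant the Wiberg bond order in the IAO basis, at B3LYP-D3(BJ)/def2-SVP. The three forming and breaking bonds stand at a bond order of 0.32 for C9-C3 at the transition state, a bond order of 0.52 for H1-N7 and a bond order of 0.39 for N1-H1. The three bonds of the heavy-atom frame show a bond order of 1.47 for C6-C9, a bond order of 1.48 for N1-C6 and a bond order of 1.45 for C3-N7.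

How far has each bond come? C9-C3 has made 32% of its change in bond order. H1-N7 has made 52% of its change in bond order. N1-H1 has made 54% of its change in bond order. H1-N7 is further along than C9-C3 at the transition state. The forecaster's picture of C9-C3 forming ahead of the hydrogen transfer does not hold. N1-H1 and H1-N7 are about equally far along at the transition state. The three forming and breaking bonds have made 46% of their change in bond order on average at the transition state, and the calculation assigns a synchronicity of 0.85 at the transition state.

That leaves the place of the saddle point on the path. The blind forecast that the transition state would be central holds: the transition state is central.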